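The forecaster thought first of a methyl group changing partners inside one molecule. In `C=C[N:1]([CH3:6])[CH2:2][O:8]C` the methyl carbon C6 sits on N1, and N1 is joined through the methylene carbon C2 to O8. The products are `C=C[N:1]=[CH2:2]` and `C[O:8][CH3:6]`. C6-N1 breaks, C6-O8 forms, O8-C2 breaks, and C2-N1 rises to a double bond. The atoms N1, C6, O8 and C2 make up the four-membered ring of the transition state.

How hard should such a transfer be? The forecaster reasoned that a ring this small would give poor orbital overlap at the migrating carbon. It reasoned that the lone pair on nitrogen would have to start its pi bond to the methylene carbon while the oxygen there was only partly released. The forecaster judged that the vinyl group on nitrogen could not open another route. A very high barrier was therefore expected.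

Where on the path should the saddle point lie? The forecaster assumed that the bonds lost and the bonds won would roughly balance in energy, so it expected a transition state near the middle of the path.

How long should the two bonds to the methyl carbon be there? The forecaster pictured a symmetric-looking transfer, with the hydrogens on the methyl carbon flattened. It expected the breaking bond to nitrogen to be clearly stretched. The forming bond to oxygen should be of like length but somewhat shorter, the forecaster argued, because oxygen is the smaller atom.

Now to the optimised structures, beginning with the bond that forms. The saddle point has C6-O8 at 1.92 Å at the transition state, against C6-O8 at 1.40 Å at the product end of the path. On this distance, the blind forecast of 2.05 Å for C6-O8 at the transition state came out 0.13 Å too long, which counts as a hit.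

The bond that the methyl group leaves comes next. It starts with C6-N1 at 1.45 Å at the reactant end of the path, and the saddle point shows C6-N1 at 2.29 Å at the transition state. The forecast of 2.15 Å for C6-N1 came out 0.14 Å too short, which counts as a hit.

The third bond of the ring is O8-C2. Its computed lengths are O8-C2 at 1.42 Å at the reactant end of the path and O8-C2 at 1.50 Å at the transition state.

How far has each bond come? A word on definitions: the charges are IAO charges and the bond orders are of Wiberg's kind, in the IAO basis, at B3LYP-D3(BJ)/def2-SVP. By that count C6-N1 stands at 62% of its change in bond order at the transition state, and C6-O8 stands at 44% of its change in bond order. For the bond from oxygen to the methylene carbon, O8-C2 stands at 16% of its change in bond order. Over the set, the three forming and breaking bonds have made 41% of their change in bond order on average. As to the place of the saddle point on the path, the blind forecast that the transition state would be central holds: this is a central transition state.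

What remains is the height of the climb. The convention for the energies: barriers are counted from the minimum at the reactant end of the path; unless something else is named they are given in electronic energy, in the gas phase, at ωB97M-V/def2-TZVP//B3LYP-D3(BJ)/def2-SVP. Between its two ends the step has a reaction energy of 21.2 kcal/mol in electronic energy between the minima at the two ends of the path at ωB97M-V/def2-TZVP//B3LYP-D3(BJ)/def2-SVP in the gas phase. At this level the step is more uphill than the rough balance of bonds lost and won that the forecaster assumed. The calculation finds a barrier of 92.3 kcal/mol in electronic energy above the minimum at the reactant end of the path at ωB97M-V/def2-TZVP//B3LYP-D3(BJ)/def2-SVP in the gas phase. Concerning this energy, the blind forecast of 52.0 kcal/mol for the barrier in electronic energy above the minimum at the reactant end of the path at ωB97M-V/def2-TZVP//B3LYP-D3(BJ)/def2-SVP in the gas phase came out 40.3 kcal/mol too low.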